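`Clc1ccc([C:2]#[N+:9][S-:5])cc1.C[C:3](C=O)=[CH2:1]`

Two bonds have to be made, C2-C1 and S5-C3, and none has to be broken outright in the reaction as drawn: `Clc1ccc([C:2]#[N+:9][S-:5])cc1.C[C:3](C=O)=[CH2:1]>>C[C@@:3]1(C=O)[S:5][N:9]=[C:2](c2ccc(Cl)cc2)[CH2:1]1`. As drawn, from left to right, this step is a 1,3-dipolar cycloaddition of a nitrile sulfide to an alkene.

What does each molecule bring? Take `[S-:5][N+:9]#[C:2]c1ccc(Cl)cc1`: C2 carries a triple bond to N9, and N9 is bonded to S5, with a formal positive charge on N9 and a formal negative charge on S5. C2 also bears a phenyl ring, and that ring has a chlorine para to C2. And the partner? In `[CH2:1]=[C:3](C)C=O` you find the double bond C1-C3. C1 is a methylene end with two hydrogens, while C3 bears a methyl group and a formyl group.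

Now follow the new bonds. C2-C1 joins the nitrile carbon to the methylene end, and S5-C3 joins the sulfur to the carbon with the methyl and formyl groups. What do you get? The product `C[C@:3]1(C=O)[CH2:1][C:2](c2ccc(Cl)cc2)=[N:9][S:5]1` has a five-membered ring of C3, S5, N9, C2 and C1. What happens to the bonds already there? C1-C3 drops to a single bond, and C2-N9, triple on the left, is drawn double on the right. Where are the formal charges now? The product is drawn with none. Look at C3 once more: it has four different substituents, namely the methyl group, the formyl group, S5 and C1, and the product is drawn as one configuration at that centre.

Nothing was optimised in a solvent model: the gas-phase geometries are kept, and the energy in such a model is computed on them as they are; barriers are heights above the separated molecules; every barrier here is an electronic energy at B3LYP-D3(BJ)/def2-SVP. From the gas phase to a conductor-like polarizable continuum model of acetonitrile this step's barrier goes from 2.8 kcal/mol to 4.6 kcal/mol; the shift with the change of medium is +1.8 kcal/mol. Across the 570 steps counted in this class, the shifts centre on a median of +2.6 kcal/mol, with eight of ten inside +1.7 kcal/mol to +4.4 kcal/mol; this step, itself counted, lies within that span. Turning to a further step of this class, the barrier in the gas phase plus 2.6 kcal/mol serves as the estimate of the one in the conductor-like model of acetonitrile, plus or minus 1.8 kcal/mol, the span's greatest distance from the median; such a margin leaves the continuum model's own error aside; at 1.8 kcal/mol the margin is over half of the median's 2.6 kcal/mol: the rule says which way the barrier shifts rather than how far. With this step's own numbers the rule reads 2.8 kcal/mol plus 2.6 kcal/mol, or 5.4 kcal/mol; in the conductor-like model of acetonitrile the calculation finds 4.6 kcal/mol; the two lie 0.8 kcal/mol apart, inside the margin; had nothing been added, 1.8 kcal/mol would lie between the two.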